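This case is one step of an open-chain molecule, and the discussion starts from what a forecaster had in hand: the structures, the bonds that change, the level, the medium and the question asked. Of the calculation it had no number at all: no energy, no length, no bond order. The step it saw is drawn as `[H]/N=[CH:4]\[C:9](=C)/[CH:2]=[N:7]/N>>[H]/N=[CH:4]\[N:7](N)[CH:2]=[C:9]=C`.

Along the chain of the reactant, the imine carbon C4 is bonded to C9, and C9 bears a methylene end through a double bond. C9 is also joined to C2, C2 is double-bonded to N7, and N7 carries an amino group. In the product C4 stands on N7. N7 now has three single bonds, to C4, to C2 and to the amino nitrogen, while C2, C9 and the methylene end make up a chain of two cumulated double bonds. One bond forms and one breaks: C4-N7 forms and C9-C4 breaks. In the same step C9-C2 rises to a double bond and C2-N7 drops to a single bond. C4 has to travel from C9 to N7. These two atoms are linked through C2. The reacting atoms C4, C9, C2 and N7 form a ring of four atoms at the transition state.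

What the drawing cannot give is the cost of all this, the two bond lengths at the saddle point, or the place of the saddle point along the path. Those were the forecaster's three questions.

The forecaster pictured C4 straddling C9 and N7 at once. The forecaster reasoned that the C9-C2-N7 fragment would be halfway between an azadiene and an allene at that point. The forecaster judged that this bridged arrangement would be costly. The forecaster argued that turning a conjugated system into a twisted allene would be costly as well. The forecaster thought the imine on C4 could ease this somewhat, but it judged that the cost would remain. The forecaster concluded that these costs would set the barrier. The forecaster reasoned that the lost conjugation and the allene would place the product above the reactant, so the transition state should resemble the product. The new bond should already be fairly short there, and the old bond should be stretched well past its normal length. The forecaster concluded that the transition state would be late. It guessed a figure for each of the two lengths, and it guessed one for the barrier.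

Turning to the calculation, what follows is electronic energy at ωB97M-V/def2-TZVP on geometries from B3LYP-D3(BJ)/def2-SVP in the gas phase wherever nothing else is named, with each barrier counted from the minimum at the reactant end of the path. The path has a single stage. The overall change comes to a reaction energy of 21.9 kcal/mol in electronic energy between the minima at the two ends of the path at ωB97M-V/def2-TZVP//B3LYP-D3(BJ)/def2-SVP in the gas phase.

How high is the saddle point? Keeping the structures of the saddle point and of the minima on both sides as B3LYP-D3(BJ)/def2-SVP gave them, the barrier in electronic energy above the minimum at the reactant end of the path in the gas phase is 78.3 kcal/mol at B3LYP-D3(BJ)/def2-SVP, 79.8 kcal/mol at M06-2X/def2-TZVP and 79.7 kcal/mol at ωB97M-V/def2-TZVP. The blind forecast of 56.0 kcal/mol for the barrier in electronic energy above the minimum at the reactant end of the path at ωB97M-V/def2-TZVP//B3LYP-D3(BJ)/def2-SVP in the gas phase came out 23.7 kcal/mol too low.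

Next come the two bonds at the saddle point. The finished bond stands as C4-N7 at 1.39 Å at the product end of the path; on the way there the calculation has C4-N7 at 1.68 Å at the transition state. The forecast of 1.95 Å for C4-N7 came out 0.27 Å too long. The bond being broken begins as C9-C4 at 1.49 Å at the reactant end of the path, and the calculation has C9-C4 at 1.93 Å at the transition state. The forecast of 2.15 Å for C9-C4 came out 0.22 Å too long.

Lengths alone leave open where the saddle point lies along the path. By bond order is meant the Wiberg bond order in the IAO basis, by charge the IAO charge, at B3LYP-D3(BJ)/def2-SVP. The two bonds being made and broken show a bond order of 0.65 for C4-N7 at the transition state and a bond order of 0.49 for C9-C4. In the chain between C9 and N7, the calculation has a bond order of 1.40 for C9-C2 and a bond order of 1.41 for C2-N7.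

Beside these stand the charges. The carbon that moves carries 0.03 e on C4 at the reactant end of the path and 0.08 e on C4 at the transition state. C9 carries -0.02 e on C9 at the reactant end of the path and -0.11 e on C9 at the transition state. N7 carries -0.15 e on N7 at the reactant end of the path and -0.05 e on N7 at the transition state.

Along the path C4-N7 and C9-C4 change together. C4-N7 has made 59% of its change in bond order at the transition state, and C9-C4 has made 53% of its change in bond order. On average the two forming and breaking bonds stand at 56% of their change in bond order. The blind forecast that the transition state would be late does not hold: the transition state is central.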